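`CC(C)(C)[C:8]1=[CH:5][CH2:2][S:1][CH:9]=[CH:7]1`

A tert-butyl group stands on C8, the ring carbon that links the two carbon-carbon double bonds of the reactant, and it is the one substituent in the molecule. The step, with its reacting atoms labelled, is `CC(C)(C)[C:8]1=[CH:5][CH2:2][S:1][CH:9]=[CH:7]1>>CC(C)(C)/[C:8]([CH:5]=[CH2:2])=[CH:7]/[CH:9]=[S:1]`. As drawn, from left to right, this step is a six-electron ring opening of a 2H-thiopyran, in which the bond from sulfur to the saturated ring carbon breaks, to an open-chain thiocarbonyl compound with a cis middle double bond. The reactant is a neutral six-membered ring holding one sulfur atom, S1, with double bonds at C5-C8 and C7-C9. C2 is the ring's methylene carbon, with two hydrogens, and C5, C7 and C9 each bear one hydrogen. The product is a neutral open chain, and the same six atoms make up its backbone in the order S1, C9, C7, C8, C5, C2. No atom enters or leaves: both sides have the same molecular formula. S1-C2 breaks, and no bond forms between atoms that were apart in the reactant. S1-C9 rises to a double bond: C9 is now the thiocarbonyl carbon, and S1 is a terminal sulfur. C2-C5 rises to a double bond, and C2 is then a terminal methylene end. C8-C7 rises to a double bond. C5-C8 drops to a single bond, and C7-C9 drops to a single bond. A single level serves throughout, B3LYP-D3(BJ)/def2-SVP in the gas phase, for geometries and harmonic frequencies too; a reaction energy here is the product side's energy less the reactant side's, taken between the reactant and the product, each at its lowest located minimum; in this class one molecule becomes another; 298.15 K, every species an ideal gas at 1 atm. In electronic energy the reaction energy is 16.1 kcal/mol, in free energy 13.8 kcal/mol: this step's correction comes to -2.3 kcal/mol. The entropy term alone comes to -1.9 kcal/mol: as many molecules leave as entered, and what changes is mostly vibration; zero-point energy and thermal enthalpy make up the other -0.4 kcal/mol of the correction. Class aside, over 14,077 computed steps in which one molecule becomes another, none larger than 26 non-hydrogen atoms, the corrections have their median at 0.0 kcal/mol; -1.7 kcal/mol to +2.8 kcal/mol holds four in five; for a step whose class is not counted, that gives: the electronic reaction energy as it stands, margin 2.8 kcal/mol. The 290 steps counted for this class have their median correction at -2.8 kcal/mol, and four in five of the corrections lie between -3.5 kcal/mol and -2.0 kcal/mol; this step's own correction lies inside that range. For a further step of the class: take 2.8 kcal/mol off its electronic reaction energy to obtain the one in free energy; margin 0.8 kcal/mol, that range's farthest reach from its median; what the margin covers is the correction's spread, not the error of a reaction energy. Here the rule by the count of molecules leaves 16.1 kcal/mol as it stands, and the calculation gives 13.8 kcal/mol: a gap of 2.3 kcal/mol, inside that rule's margin of 2.8 kcal/mol. The class's rule, worked likewise: 16.1 kcal/mol less 2.8 kcal/mol gives 13.3 kcal/mol, 0.5 kcal/mol from the computed 13.8 kcal/mol, inside the class's margin of 0.8 kcal/mol; of the two the class's rule lands nearer.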